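The forecaster could see the two drawn structures, the list of bonds that change, and the level and medium of the intended calculation; no energy, no distance and no bond order was available to it. The reactant is `[H]/N=[C:4](\C)[N:9](O)[C:2](C)=[O:6]` and the product is `[H]/N=[C:4](\C)[O:6]/[C:2](C)=[N:9]/O`. In the reactant, N9 carries three substituents: a hydroxyl group, the acetyl carbon C2, and the carbon C4, which bears a methyl group and an imine nitrogen. In the product, C4 is attached to O6, the former carbonyl oxygen of the acetyl group. Two bonds are therefore exchanged at C4: C4-O6 forms and C4-N9 breaks. Within the acetyl fragment C2-N9 rises to a double bond and C2-O6 drops to a single bond. The reacting atoms C4, N9, C2 and O6 close a ring of four atoms at the transition state.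

From this picture the forecaster reasoned that C4 migrates from nitrogen to oxygen in a single cyclic event. It reasoned that the nitrogen on C4 would help this carbon to carry partial positive character while it is held between N9 and O6. The forecaster thought that the hydroxyl group would help the ring nitrogen to depart and would support the emerging double bond. Against these aids the forecaster held that a four-membered arrangement should be costly, and that the carbonyl group would give up its double-bond character along the way. The forecaster concluded that the barrier should be set by the balance of these effects. On the position of the saddle point, the forecaster assumed that the product would lie above the reactant, so it expected a late transition state. The breaking bond should then be stretched well past its normal length, and the forming bond was expected to be already contracted.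

The geometry is the place to start. In the calculation, the starting bond shows a C4-N9 distance of 1.40 Å at the reactant end of the path, and the new bond ends with a C4-O6 distance of 1.39 Å at the product end of the path. Between these two minima the saddle point has lengths of 1.84 Å for C4-O6 and 1.91 Å for C4-N9 at the transition state. A convention is needed for the electronic description of these partial bonds: by bond order is meant the Wiberg bond order in the IAO basis, by charge the IAO charge, at B3LYP-D3(BJ)/def2-SVP. The calculation gives a C4-O6 bond order of 0.43 at the transition state and a C4-N9 bond order of 0.42. The two ring bonds of the acetyl fragment show a C2-N9 bond order of 1.50 and a C2-O6 bond order of 1.33. Expressed as progress, the two forming and breaking bonds have made 54% of their change in bond order on average. The migrating carbon carries a charge of 0.26 e on C4 at the reactant end of the path and a charge of 0.35 e on C4 at the transition state. For the nitrogen that is left, the calculation gives a charge of 0.02 e on N9 at the reactant end of the path and a charge of -0.14 e on N9 at the transition state.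

The question of height comes next, and it needs its own convention: the level is ωB97M-V/def2-TZVP//B3LYP-D3(BJ)/def2-SVP in the gas phase and the energies are given in electronic energy, unless something else is named; a barrier is counted from the minimum at the reactant end of the path. The calculation gives a barrier of 57.1 kcal/mol in electronic energy above the minimum at the reactant end of the path at ωB97M-V/def2-TZVP//B3LYP-D3(BJ)/def2-SVP in the gas phase. The choice of functional can be checked on the same structure: on this one geometry the barrier in electronic energy above the minimum at the reactant end of the path in the gas phase comes to 59.5 kcal/mol at B3LYP-D3(BJ)/def2-SVP, 59.8 kcal/mol at M06-2X/def2-TZVP and 57.1 kcal/mol at ωB97M-V/def2-TZVP. For the two ends of the path the calculation gives a reaction energy of 18.4 kcal/mol in electronic energy between the minima at the two ends of the path at ωB97M-V/def2-TZVP//B3LYP-D3(BJ)/def2-SVP in the gas phase.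

The guesses can now be taken one at a time. For the forming bond, the blind forecast of 1.90 Å for C4-O6 at the transition state came out 0.06 Å too long, which counts as a hit. For the breaking bond, the forecast of 1.85 Å for C4-N9 came out 0.06 Å too short, which counts as a hit. On the place of the saddle point along the path, the blind forecast that the transition state would be late does not hold: the saddle point is central. On the height of the barrier, the blind forecast of 32.0 kcal/mol for the barrier in electronic energy above the minimum at the reactant end of the path at ωB97M-V/def2-TZVP//B3LYP-D3(BJ)/def2-SVP in the gas phase came out 25.1 kcal/mol too low.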